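The question is what separates the two paths by which `C[C@H:4]1[CH:6]=[C:9](CC#N)[CH2:8][S:2]1(=O)=O` loses sulfur dioxide, the one that gives the E-alkene and the one that gives the Z-alkene.

Begin with what is drawn. The reactant is a five-membered ring of four carbons and one sulfur. S2 carries two oxygens and is bonded to C4 and to C8. C4 bears a methyl group and a hydrogen, and it is the one stereocentre of the ring. C8 is a methylene group lying between S2 and C9. C9 carries the cyanomethyl group and is joined by a double bond to C6, and C6 bears one hydrogen and is joined to C4. The two carbons on sulfur therefore differ: the methyl group sits on C4, whereas C8 carries only hydrogens. The cyano group stands on the side chain, on no reacting atom.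

Both paths start from this one reactant and change the same bonds. C4-S2 breaks and C8-S2 breaks. The sulfur leaves with its two oxygens as `O=S=O`. C4-C6 rises to a double bond, C9-C8 rises to a double bond, and C6-C9 drops to a single bond. The fork lies in the geometry of the new C4-C6 double bond. The Z-alkene path is `C[C@H:4]1[CH:6]=[C:9](CC#N)[CH2:8][S:2]1(=O)=O>>C/[CH:4]=[CH:6]\[C:9](CC#N)=[CH2:8].O=[S:2]=O`, with the methyl group cis to C9 in `C=C(/C=C\C)CC#N`. The E-alkene path is `C[C@H:4]1[CH:6]=[C:9](CC#N)[CH2:8][S:2]1(=O)=O>>C/[CH:4]=[CH:6]/[C:9](CC#N)=[CH2:8].O=[S:2]=O`, with the methyl group trans to C9 in `C=C(/C=C/C)CC#N`.

The forecaster mistakenly reasoned that the ring ends would turn in the same sense as the ring opened, whereas in a thermal extrusion of this kind they turn in opposite senses (disrotation). It thought that the direction in which the methyl group swung would fix the geometry of the new double bond. On the E-alkene path the methyl group would swing outward into open space, away from the leaving sulfur dioxide. On the Z-alkene path it would swing inward, and the forecaster reasoned that it would pass close to the sulfur and its oxygens and be driven toward C9. The forecaster judged that the cyanomethyl group would matter only by leaving C9 fully substituted. The forecaster reasoned that C8 would add no preference of its own. The forecaster expected that the E-alkene path would have the lower barrier, and it guessed a size for the gap between the two.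

What follows is electronic energy at ωB97M-V/def2-TZVP on geometries from B3LYP-D3(BJ)/def2-SVP in the gas phase wherever nothing else is named, with each barrier counted from the reactant at its lowest located minimum. As to the order of the two barriers in the calculation, the blind forecast that the E-alkene path would have the lower barrier holds: the barrier in electronic energy above the reactant at its lowest located minimum at ωB97M-V/def2-TZVP//B3LYP-D3(BJ)/def2-SVP in the gas phase on the E-alkene path, 32.7 kcal/mol, is lower than that on the Z-alkene path, 38.4 kcal/mol. The blind forecast of 3.0 kcal/mol for the gap by which the E-alkene path would lie below the other, both barriers taken in electronic energy above the reactant at its lowest located minimum at ωB97M-V/def2-TZVP//B3LYP-D3(BJ)/def2-SVP in the gas phase, came out 2.7 kcal/mol too small. The E-alkene path is favoured over the Z-alkene path, of the paths computed, and the barrier in electronic energy above the reactant at its lowest located minimum at ωB97M-V/def2-TZVP//B3LYP-D3(BJ)/def2-SVP in the gas phase of the Z-alkene path lies 5.7 kcal/mol above that of the E-alkene path.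

The two transition states can now be set side by side, one question at a time. The bond orders are of Wiberg's kind, in the IAO basis, at B3LYP-D3(BJ)/def2-SVP. Take the E-alkene path, where C4-S2 stands at 62% of its change in bond order at the E-alkene transition state, and C8-S2 stands at 43% of its change in bond order. At the E-alkene transition state, C8-S2 is less advanced than C4-S2. The Z-alkene path gives its own pair: C4-S2 stands at 65% of its change in bond order at the Z-alkene transition state, and C8-S2 stands at 51% of its change in bond order.

Now the bonds across the two paths. At the methyl-bearing end of the ring, the share of its change in bond order that C4-S2 has made at the E-alkene transition state, 62%, and that at the Z-alkene transition state, 65%, are about the same. Turning to the methylene end, the share of its change in bond order that C8-S2 has made at the Z-alkene transition state, 51%, is larger than that at the E-alkene transition state, 43%. On average the two breaking bonds stand at 53% of their change in bond order at the E-alkene transition state, and on average the two breaking bonds stand at 58% of their change in bond order at the Z-alkene transition state. How evenly the two carbon-sulfur bonds break is the next question, and here the synchronicity at the E-alkene transition state, 0.81, is smaller than that at the Z-alkene transition state, 0.88. As to the place on the path, the transition state is central in both paths.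

The separated products can be compared as well: the reaction energy in electronic energy between the separate, relaxed molecules of the two sides at ωB97M-V/def2-TZVP//B3LYP-D3(BJ)/def2-SVP in the gas phase on the Z-alkene path, 20.6 kcal/mol, is higher than that on the E-alkene path, 16.1 kcal/mol. A last pair of barriers remains: the barrier in electronic energy above the reactant at its lowest located minimum at B3LYP-D3(BJ)/def2-SVP in the gas phase on the E-alkene path, 19.3 kcal/mol, is lower than that on the Z-alkene path, 23.6 kcal/mol.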